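Both reactions join an aldehyde to a diene, as drawn here for the trifluoromethyl member: `FC(F)(F)[C:7]([CH:2]=[CH2:4])=[CH2:3].Fc1ccc(C[CH:5]=[O:1])cc1>>Fc1ccc(C[C@@H:5]2[CH2:4][CH:2]=[C:7](C(F)(F)F)[CH2:3][O:1]2)cc1`. The aldehyde `[O:1]=[CH:5]Cc1ccc(F)cc1` is the same in both, with C5 and O1 as its carbonyl carbon and oxygen and a fluorobenzyl group on C5. The fluoro member carries the diene `[CH2:4]=[CH:2][C:7](=[CH2:3])F` in place of `[CH2:4]=[CH:2][C:7](=[CH2:3])C(F)(F)F`. The one change is the group on C7: a trifluoromethyl group in one member, a single fluorine atom in the other.

C7 sits inside the diene, bonded to C2 and to the methylene end C3. It takes no new bond itself, but it stands right next to C3, which bonds to O1. The other methylene end, C4, bonds to C5. Two bonds form, C4-C5 and C3-O1, and a six-membered ring closes. C5-O1, C2-C4 and C3-C7 drop to single bonds, and C2-C7 rises to a double bond.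

What should the group on C7 do to the barrier? The forecaster reasoned that the carbonyl would draw electron density from the diene. It mistakenly expected positive charge to collect at C7 as the bonds formed, though C4 bonding to the carbonyl carbon would put such charge on C2 and C3. Fluorine on C7 should, on that mistaken premise, feed lone-pair density into that charge and should lower the occupied orbitals of the diene only slightly. The trifluoromethyl group should withdraw density with no donation in return, and it should weaken the match with the empty orbital of the carbonyl. The forecaster concluded that the fluoro member would have the lower barrier, and it guessed a definite size for the gap.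

How high are the two barriers? The level is ωB97M-V/def2-TZVP//B3LYP-D3(BJ)/def2-SVP in the gas phase, the energies are given in electronic energy and a barrier is counted from the separated molecules, unless something else is named. Each member's transition state is the exo one; the endo paths are not compared here. The blind forecast that the fluoro member would have the lower barrier does not hold: the barrier in electronic energy above the separated molecules at ωB97M-V/def2-TZVP//B3LYP-D3(BJ)/def2-SVP in the gas phase for the trifluoromethyl member, 23.0 kcal/mol, is lower than that for the fluoro member, 28.2 kcal/mol. The blind forecast of 3.0 kcal/mol for the gap by which the fluoro member would lie below the other, both barriers taken in electronic energy above the separated molecules at ωB97M-V/def2-TZVP//B3LYP-D3(BJ)/def2-SVP in the gas phase, came out 8.2 kcal/mol too large. Between the two dienes, the barrier in electronic energy above the separated molecules at ωB97M-V/def2-TZVP//B3LYP-D3(BJ)/def2-SVP in the gas phase of the trifluoromethyl member lies 5.2 kcal/mol below that of the fluoro member.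

What does each transition state look like? The group stands on C7, and C7 is bonded to C3. The bond to look at next is C3-O1. C3-O1 at the transition state of the fluoro member, 2.05 Å, is longer than that bond at the transition state of the trifluoromethyl member, 1.99 Å. Then comes C4-C5, whose carbon C4 stands two bonds from C7. C4-C5 at the transition state of the fluoro member, 2.03 Å, is shorter than that bond at the transition state of the trifluoromethyl member, 2.09 Å.

By bond order is meant the Wiberg bond order in the IAO basis, at B3LYP-D3(BJ)/def2-SVP. On that measure, the two members are about the same in the share of its change in bond order that C4-C5 has made and the share of its change in bond order that C3-O1 has made, all at the transition state. The transition state is central in both members.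

Where does the step end? It closes the ring of `Fc1ccc(C[C@@H]2CC=C(C(F)(F)F)CO2)cc1` in one member and of `FC1=CC[C@@H](Cc2ccc(F)cc2)OC1` in the other. The reaction energy in electronic energy between the separate, relaxed molecules of the two sides at ωB97M-V/def2-TZVP//B3LYP-D3(BJ)/def2-SVP in the gas phase for the fluoro member, -26.8 kcal/mol, is higher than that for the trifluoromethyl member, -30.9 kcal/mol.

Which distance at the transition state goes with the barrier in this pair?

In this pair the lower barrier in electronic energy above the separated molecules at ωB97M-V/def2-TZVP//B3LYP-D3(BJ)/def2-SVP in the gas phase goes with the longer C4-C5 distance at the transition state.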